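`O=[C:4]=[CH:6]Br.CC(C)OC[CH:5]=[O:7]>>CC(C)OC[C@H:5]1[C@H:6](Br)[C:4](=O)[O:7]1`

`O=[C:4]=[CH:6]F.CC(C)OC[CH:5]=[O:7]>>CC(C)OC[C@@H:5]1[C@@H:6](F)[C:4](=O)[O:7]1`

Each of the two reactions drawn here, read from left to right, is a [2+2] cycloaddition of a ketene with a carbonyl compound to a beta-lactone.

The single change between the two structures is the halogen on C6: the bromo member has bromine there and the fluoro member has fluorine. In each member a ketene meets an aldehyde. In the ketene, C4 is the central carbon, double-bonded to its oxygen and to C6, and C6 carries one hydrogen and the halogen. The aldehyde is the same molecule in both members: C5 is its carbonyl carbon, double-bonded to O7 and bearing one hydrogen and a methylene group, and that methylene leads through an ether oxygen to an isopropyl group. In both members two bonds form, C6-C5 and C4-O7. C6-C4 drops to a single bond, and C5-O7 drops to a single bond. The halogen sits directly on a reacting atom: C6 is one end of the new C6-C5 bond. The product of each member is a beta-lactone with a four-membered ring of three carbons and one oxygen. In that ring, C4 is the carbonyl carbon and is bonded to O7, C6 bears the halogen and one hydrogen, and C5 bears one hydrogen and the ether side chain.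

Each structure is the one optimised at B3LYP-D3(BJ)/def2-SVP, whatever the level of its energy; electronic energy and the gas phase hold for every barrier here; either member's barrier starts from the separated molecules; a gap is called only where it is larger than 1.0 kcal/mol.

At B3LYP-D3(BJ)/def2-SVP one finds a barrier of 12.7 kcal/mol for the bromo member and of 6.8 kcal/mol for the fluoro member; the fluoro member's is the lower by 5.9 kcal/mol.

The barriers at B3LYP-D3(BJ)/def2-TZVP are 15.1 kcal/mol for the bromo member and 9.0 kcal/mol for the fluoro member; the gap is 6.1 kcal/mol, and the lower barrier is the fluoro member's.

Going from B3LYP-D3(BJ)/def2-SVP to B3LYP-D3(BJ)/def2-TZVP, the barrier of the bromo member moves by +2.4 kcal/mol, that of the fluoro member by +2.2 kcal/mol; with its sign, as the fluoro member's barrier less the bromo member's, the gap reads -5.9 kcal/mol and then -6.1 kcal/mol: a move of 0.2 kcal/mol.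

With 461 pairs of 357 reactions of this class counted, a gap moves by 0.4 kcal/mol in the median where a barrier moves by 2.8 kcal/mol (sizes alone), and by 0.8 kcal/mol or less in eight pairs of ten; among the 338 pairs with a called gap at B3LYP-D3(BJ)/def2-SVP the order is the same at B3LYP-D3(BJ)/def2-TZVP for 323, the other way round for none and too close to call for 15; this pair is among those counted.

When a further pair of the class is taken up, the gap at B3LYP-D3(BJ)/def2-TZVP is estimated as the gap at B3LYP-D3(BJ)/def2-SVP, plus or minus 0.8 kcal/mol in eight cases of ten; a single barrier is another matter: its median move, 2.8 kcal/mol, is at least twice the gap's, 0.4 kcal/mol; what is counted is how the change of level carries through a pair, not the error of either level.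

Worked on this pair: a move of 0.2 kcal/mol, within the 0.8 kcal/mol that eight of ten keep; the pair's order holds: the fluoro member has the lower barrier at B3LYP-D3(BJ)/def2-SVP and at B3LYP-D3(BJ)/def2-TZVP.

How often such an estimate holds was counted on some computed cases of the class; for further cases it may hold less often.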